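Notes to self on this one step: `CO/[CH:6]=[CH:4]/[CH:5]=[CH:3]/C.N#C[C:9]#[C:2]C#N>>CO[C@@H:6]1[CH:4]=[CH:5][C@H:3](C)[C:9](C#N)=[C:2]1C#N`.

Seeing these structures, the forecaster thought of a strongly complementary electronic pairing. The forecaster reasoned that the methoxy group would raise the occupied frontier orbital of the diene and that the two cyano groups would pull the empty orbital of the alkyne down. It reasoned that this pairing would bring the barrier well below what an unactivated diene and dienophile would need. The forecaster argued that the methoxy group on C6 would put the largest coefficient of the reacting orbital on the remote terminus C3. It expected C3-C9 to be the more advanced bond at the transition state and C6-C2 to be the longer one. The forecaster reasoned that all the imbalance would come from the diene, with the dienophile being symmetric. The methyl group on C3 was thought to temper that bias slightly and to leave it unreversed. The forecaster reasoned that a strongly exothermic step should have a transition state resembling the reactants. It expected long forming bonds and only modest pyramidalization at the termini. The forecaster concluded that the position would be early.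

Now the calculation, starting again from the drawing. The step drawn here, read from left to right, is a Diels-Alder reaction with an alkyne as the dienophile. Partner A is `C/[CH:3]=[CH:5]/[CH:4]=[CH:6]/OC`, which bears C3, C4, C5 and C6, and partner B is `N#C[C:9]#[C:2]C#N`, which bears C2 and C9. C6 carries the methoxy group and C3 the methyl group, while C9 and C2 each carry a cyano group. Two bonds form, C3-C9 and C6-C2, and a ring of six carbons closes. C5-C4 rises to a double bond, C3-C5 and C4-C6 each drop to a single bond, and C9-C2 drops from a triple to a double bond.

Frontier orbitals come up next. Partner A has the HOMO of partner A at -5.5 eV at B3LYP-D3(BJ)/def2-SVP and the LUMO of partner A at -0.3 eV at B3LYP-D3(BJ)/def2-SVP. Partner B has the HOMO of partner B at -9.1 eV at B3LYP-D3(BJ)/def2-SVP and the LUMO of partner B at -3.3 eV at B3LYP-D3(BJ)/def2-SVP. Setting the two pairings side by side, the gap from the HOMO of partner B to the LUMO of partner A at B3LYP-D3(BJ)/def2-SVP, 8.8 eV, is larger than the gap from the HOMO of partner A to the LUMO of partner B at B3LYP-D3(BJ)/def2-SVP, 2.2 eV.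

Energies now: the level is ωB97M-V/def2-TZVP//B3LYP-D3(BJ)/def2-SVP in the gas phase, the energies are given in electronic energy and a barrier is counted from the separated molecules, unless something else is named. The step as a whole comes with a reaction energy that comes to -64.4 kcal/mol between the separate, relaxed molecules of the two sides, in electronic energy at ωB97M-V/def2-TZVP//B3LYP-D3(BJ)/def2-SVP in the gas phase. Between the two ends the calculation finds a barrier that comes to 11.6 kcal/mol above the separated molecules, in electronic energy at ωB97M-V/def2-TZVP//B3LYP-D3(BJ)/def2-SVP in the gas phase. The blind forecast of 12.0 kcal/mol for the barrier in electronic energy above the separated molecules at ωB97M-V/def2-TZVP//B3LYP-D3(BJ)/def2-SVP in the gas phase turned out 0.4 kcal/mol too high, which counts as a hit.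

On to the saddle point itself, which has a single imaginary frequency of 311i cm-1. The path has a single stage. Of the stretching of the two forming bonds in the imaginary mode, C3-C9 makes up 69%. The optimised structure has C3-C9 measuring 2.20 Å at the transition state. The forecast of 2.17 Å for C3-C9 turned out 0.03 Å too short, which counts as a hit. For the other new bond the structure has C6-C2 measuring 2.44 Å. The forecast of 2.38 Å for C6-C2 turned out 0.06 Å too short, which counts as a hit.

How far have the bonds come? Bond orders are Wiberg bond orders in the IAO basis and charges are IAO charges, at B3LYP-D3(BJ)/def2-SVP. Starting with the new bonds, the bond order of C3-C9 at the transition state, 0.33, is larger than that of C6-C2, 0.20. Around the old diene frame the calculation has a bond order of 1.37 for C5-C4 at the transition state, a bond order of 1.45 for C3-C5 and a bond order of 1.43 for C4-C6. Partner B shows a bond order of 2.17 for C9-C2.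

Charges on the four carbons at the ends of the new bonds come in pairs. Partner A has -0.13 e on C3 at the reactant end of the path, then -0.09 e on C3 at the transition state. Its other terminus has 0.08 e on C6 at the reactant end of the path, then 0.12 e on C6 at the transition state. Partner B has 0.00 e on C9 at the reactant end of the path, then -0.05 e on C9 at the transition state. Its other carbon has 0.00 e on C2 at the reactant end of the path, then -0.08 e on C2 at the transition state.

Last comes the progress of the new bonds. C3-C9 has covered 33% of the way to its product bond order, and C6-C2 has covered 19% of the way to its product bond order. The two forming bonds have made 26% of their change in bond order on average. The blind forecast that the transition state would be early holds: the saddle point is early.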